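Look at the two ends of the reactant, `CCC/[N:8]=[CH:6]/[CH:1]=[CH:9]\[O:4][SiH:5](C)C`. At one end a dimethylsilyl group sits on oxygen O4: silicon Si5 bears one hydrogen and two methyl groups. At the other end a propyl group sits on nitrogen N8. Between these two atoms runs a chain of three carbons, C6, C1 and C9, each bearing one hydrogen. What kind of molecule is this? At the nitrogen end it is an imine, with a double bond between N8 and C6; at the oxygen end it is a silyl enol ether, with a double bond between C1 and C9. Here is the whole step as drawn: `CCC/[N:8]=[CH:6]/[CH:1]=[CH:9]\[O:4][SiH:5](C)C>>CCC[N:8](/[CH:6]=[CH:1]\[CH:9]=[O:4])[SiH:5](C)C`. As drawn, from left to right, this step is a 1,5-shift of a silyl group from oxygen to nitrogen. Which bond is new on the product side? N8-Si5 forms, on the nitrogen that carries the propyl group. Which bond is gone? O4-Si5 breaks, and O4 has no silicon left on it. What happens in the chain between them? C9-O4 rises to a double bond, and C1-C9 drops to a single bond. C6-C1 rises to a double bond, and N8-C6 drops to a single bond. The product, `CCC[N:8](/[CH:6]=[CH:1]\[CH:9]=[O:4])[SiH:5](C)C`, is a silyl-substituted enamine at the nitrogen end and an aldehyde at C9. The geometries, the harmonic frequencies and the energies all come from one level, B3LYP-D3(BJ)/def2-SVP in the gas phase; in this class one molecule becomes another; for both reaction energies the reactant side's energy is taken off the product side's: a difference between the reactant and the product, each at its lowest located minimum. This step's reaction energy is -1.7 kcal/mol in electronic energy and -0.8 kcal/mol with zero-point energy: a correction of +0.9 kcal/mol. Zero-point energy is what vibrations hold even at absolute zero; the number of molecules stays the same, so no free motion is traded for vibration: the correction comes from vibrations that have grown stiffer or softer. Taking every class together, over 14,077 computed steps in which one molecule becomes another, none larger than 26 non-hydrogen atoms, the corrections centre on a median of 0.0 kcal/mol, with four in five between -0.9 kcal/mol and +1.8 kcal/mol; without a class to go by, the estimate is the electronic reaction energy itself, give or take 1.8 kcal/mol. The 66 steps counted for this class have their median correction at +0.7 kcal/mol, and four in five of the corrections lie between +0.3 kcal/mol and +1.0 kcal/mol; this step lies inside that range. For a further step of the class: add 0.7 kcal/mol to its electronic reaction energy to obtain the one with zero-point energy; margin 0.4 kcal/mol (how far that range reaches from its median); neither margin says how accurate a reaction energy is at this level: each measures the spread of the correction. This step by the coarser rule: -1.7 kcal/mol unchanged, against -0.8 kcal/mol from the calculation, a gap of 0.9 kcal/mol, inside that rule's margin of 1.8 kcal/mol. By the class's median, -1.7 kcal/mol plus 0.7 kcal/mol, the estimate for this step is -1.0 kcal/mol: a gap of 0.2 kcal/mol to the computed -0.8 kcal/mol, inside the class's margin of 0.4 kcal/mol; here the class's rule comes nearer.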